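Two bonds break and one forms in `C[S@:2](=[O:4])[C:8](C)(CC1CC1)[CH3:6]>>C[S:2][OH:4].C[C:8](CC1CC1)=[CH2:6]`: H6-O4 forms, H6-C6 breaks and C8-S2 breaks. C6-C8 rises to a double bond, and S2-O4 drops to a single bond. S2 carries a methyl group and O4, and C8 carries C6, a further methyl group and a cyclopropylmethyl group. The three-membered ring stands unchanged on both sides.

The step drawn here, read from left to right, is a sulfoxide syn elimination.

How high is the saddle point of this step? Which kind of energy does that height use, and from which zero does it start?

Unless something else is named, barriers are counted from the reactant at its lowest located minimum and given in electronic energy, in the gas phase, at ωB97M-V/def2-TZVP//B3LYP-D3(BJ)/def2-SVP. For this step the calculation finds a barrier of 35.5 kcal/mol above the reactant at its lowest located minimum, in electronic energy at ωB97M-V/def2-TZVP//B3LYP-D3(BJ)/def2-SVP in the gas phase.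

What becomes of that height when the bare electronic energy gives way to other kinds? Zero-point energy is the vibrational energy that a molecule keeps even in its lowest quantum state. With this term included, the step has a barrier of 31.6 kcal/mol above the reactant at its lowest located minimum, in electronic energy with zero-point energy at ωB97M-V/def2-TZVP//B3LYP-D3(BJ)/def2-SVP in the gas phase. At B3LYP-D3(BJ)/def2-SVP in the gas phase, electronic energy with zero-point energy in place of electronic energy lowers the barrier, counted from the reactant at its lowest located minimum, by 3.9 kcal/mol.

What does enthalpy make of the same saddle point? The step shows a barrier of 31.6 kcal/mol above the reactant at its lowest located minimum, in enthalpy at ωB97M-V/def2-TZVP//B3LYP-D3(BJ)/def2-SVP in the gas phase. At B3LYP-D3(BJ)/def2-SVP in the gas phase, enthalpy in place of electronic energy lowers the barrier, counted from the reactant at its lowest located minimum, by 3.9 kcal/mol.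

And free energy? Here the calculation arrives at a barrier of 31.0 kcal/mol above the reactant at its lowest located minimum, in free energy (harmonic, 1 atm) at ωB97M-V/def2-TZVP//B3LYP-D3(BJ)/def2-SVP in the gas phase. At B3LYP-D3(BJ)/def2-SVP in the gas phase, free energy (harmonic, 1 atm) in place of electronic energy lowers the barrier, counted from the reactant at its lowest located minimum, by 4.5 kcal/mol.

Does the treatment of the low modes move this figure? The step then has a barrier of 31.3 kcal/mol above the reactant at its lowest located minimum, in free energy (low modes after Grimme, 1 atm) at ωB97M-V/def2-TZVP//B3LYP-D3(BJ)/def2-SVP in the gas phase. At B3LYP-D3(BJ)/def2-SVP in the gas phase, free energy (low modes after Grimme, 1 atm) in place of electronic energy lowers the barrier, counted from the reactant at its lowest located minimum, by 4.2 kcal/mol.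

What of the standard state? The harmonic treatment now gives a barrier of 31.0 kcal/mol above the reactant at its lowest located minimum, in free energy (harmonic, 1 M) at ωB97M-V/def2-TZVP//B3LYP-D3(BJ)/def2-SVP in the gas phase. The treatment of the low modes gives a barrier of 31.3 kcal/mol above the reactant at its lowest located minimum, in free energy (low modes after Grimme, 1 M) at ωB97M-V/def2-TZVP//B3LYP-D3(BJ)/def2-SVP in the gas phase. At B3LYP-D3(BJ)/def2-SVP in the gas phase, free energy (harmonic, 1 M) in place of electronic energy lowers the barrier, counted from the reactant at its lowest located minimum, by 4.5 kcal/mol. At B3LYP-D3(BJ)/def2-SVP in the gas phase, free energy (low modes after Grimme, 1 M) in place of electronic energy lowers the barrier, counted from the reactant at its lowest located minimum, by 4.2 kcal/mol.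

From where is the count taken? Every barrier so far starts at the reactant at its lowest located minimum. The minimum at the reactant end of the path is a starting point of its own, and from there the calculation has a barrier of 34.5 kcal/mol above the minimum at the reactant end of the path, in electronic energy at ωB97M-V/def2-TZVP//B3LYP-D3(BJ)/def2-SVP in the gas phase.

Where does the step lead? The step has a reaction energy that comes to 2.7 kcal/mol between the minima at the two ends of the path, in electronic energy at B3LYP-D3(BJ)/def2-SVP in the gas phase. The path shows a reaction energy that comes to 11.3 kcal/mol between the minima at the two ends of the path, in electronic energy at ωB97M-V/def2-TZVP//B3LYP-D3(BJ)/def2-SVP in the gas phase.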